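At the reactant end of the path stand the two partners, with every bond as drawn on the left of this scheme: `C[c:6]1[n:7][cH:11][cH:1][n:4][n:9]1.C[C:10](CO)=[CH2:8]>>C[C@:6]12[N:7]=[CH:11][C@H:1]([N:4]=[N:9]1)[C@@:10](C)(CO)[CH2:8]2`. The left-hand ring has six atoms, three of them nitrogen. N9 and N4 are neighbours, C6 lies between N9 and N7 and carries a methyl group, and the two ring hydrogens are on C11 and C1. The other partner is an alkene: C8 is its methylene end, and C10 carries a methyl group and a hydroxymethyl group.

As drawn, from left to right, this step is a Diels-Alder reaction of an azine with an alkene.

Now read the right-hand side of the scheme. C6 is joined to C8 and C1 is joined to C10, so two new bonds form, C6-C8 and C1-C10. C6 and C1 stand opposite each other in the old ring, and on the right they are linked by three bridges of two atoms each: N9 and N4, N7 and C11, C8 and C10. N9-N4 and N7-C11 are drawn there as double bonds, and C6-N9, N4-C1, C6-N7 and C11-C1 as single bonds, while C8-C10 drops to a single bond. Nothing leaves in this step. C6 keeps its methyl group, and C10 keeps its methyl and hydroxymethyl groups.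

That scheme leaves me with a few practical questions. How high is the climb to the transition state? Where on the path does that transition state lie? How many stages does the path have? Do the two new bonds change together or one after the other?

For the energies that come next, barriers are counted from the complex of the two partners; unless something else is named they are given in electronic energy, in the gas phase, at B3LYP-D3(BJ)/def2-SVP. For the bonds, the bond orders are of Wiberg's kind, in the IAO basis.

The place to look is the pair of new bonds between the two partners, where the distance and the bond order say how much of each bond is there. At 49% of the stretch of the path in which the bonds change the electronic energy at B3LYP-D3(BJ)/def2-SVP in the gas phase is 26.0 kcal/mol above the complex of the two partners, with C6-C8 at 2.12 Å (bond order 0.38), C1-C10 at 2.24 Å (0.31).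

The next thing to ask is how high the path goes. The top of the path comes out as a 26.2 kcal/mol barrier in electronic energy above the complex of the two partners at B3LYP-D3(BJ)/def2-SVP in the gas phase. Beside it stands a 26.9 kcal/mol barrier in electronic energy above the complex of the two partners at ωB97M-V/def2-TZVP//B3LYP-D3(BJ)/def2-SVP in the gas phase.

As for its place, the transition state comes at 53% of the stretch of the path in which the bonds change. Judged by how far the bond changes have come, the transition state is central, and the path has a single stage.

Each new bond can also be timed on its own. C6-C8 reaches half of its change at 55% of the stretch of the path in which the bonds change, and C1-C10 reaches half of its change at 61% of that stretch.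

The same two bonds are worth a second look on the far side of the transition state. At 74% of the stretch of the path in which the bonds change the electronic energy at B3LYP-D3(BJ)/def2-SVP in the gas phase is 19.5 kcal/mol above the complex of the two partners, with C6-C8 at 1.84 Å (bond order 0.72), C1-C10 at 2.01 Å (0.61).

At 74% of that stretch the path is not yet at its end: the energy there lies 22.4 kcal/mol above the minimum at the product end of the path. The calculation gives a reaction energy of -2.9 kcal/mol in electronic energy between the minima at the two ends of the path at B3LYP-D3(BJ)/def2-SVP in the gas phase. For steps of this kind the more reliable ωB97M-V/def2-TZVP puts the reaction energy about 6 kcal/mol lower than B3LYP-D3(BJ)/def2-SVP does, which would make it about -9 kcal/mol for this step.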